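Start from what is drawn: `COC(=O)C[C:5]#[N+:3][C-:9](C)[C:6](C)=[O:1]>>COC(=O)C[c:5]1[n:3][c:9](C)[c:6](C)[o:1]1`. On the left, C5 carries a methylene group that leads on to the methyl ester group, and a triple bond joins C5 to N3, which bears the formal positive charge. N3 is bonded to C9, which bears the formal negative charge and a methyl group. C9 also holds C6, the carbonyl carbon of an acetyl group, and the oxygen of that carbonyl is O1.

As drawn, from left to right, this step is a ring closure of a C-acyl nitrile ylide to an oxazole.

The product ring has five atoms. The bond that forms as drawn is C5-O1, and no drawn bond breaks. C6-O1 is double on the left and drops to a single bond in the ring, while C5-N3 drops from triple to double and C9-C6 rises from single to double. What has to be known is how close C5 and O1 are at the saddle point, and how far the other bonds have changed by then.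

The optimised structure has a C5-O1 distance of 2.38 Å at the transition state, against a C5-O1 distance of 1.36 Å at the product end of the path. How far has the new bond come in electronic terms? Here, by bond order is meant the Wiberg bond order in the IAO basis, by charge the IAO charge, at B3LYP-D3(BJ)/def2-SVP. C5-O1 stands at 13% of its change in bond order at the transition state, with a C5-O1 bond order of 0.20. At the same saddle point the calculation finds a C6-O1 bond order of 1.65, a C9-C6 bond order of 1.14 and a C5-N3 bond order of 2.02.

What happens to the charge on the two atoms that meet? O1 has a charge of -0.45 e on O1 at the reactant end of the path and a charge of -0.45 e on O1 at the transition state. C5 has a charge of 0.02 e on C5 at the reactant end of the path and a charge of 0.10 e on C5 at the transition state.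

Where on the path does this point lie? The transition state is early.

How high is the climb to it? The level is B3LYP-D3(BJ)/def2-TZVP//B3LYP-D3(BJ)/def2-SVP in the gas phase, the energies are given in electronic energy and a barrier is counted from the minimum at the reactant end of the path, unless something else is named. The calculation puts the step at a barrier of 2.4 kcal/mol in electronic energy above the minimum at the reactant end of the path at B3LYP-D3(BJ)/def2-TZVP//B3LYP-D3(BJ)/def2-SVP in the gas phase.

Does a continuum of acetonitrile change that picture? At B3LYP-D3(BJ)/def2-SVP, in electronic energy, the SMD (solvation model based on density) continuum model of acetonitrile in place of the gas phase moves the barrier, counted from the reactant at its lowest located minimum, by 0.7 kcal/mol: the two values count as about the same.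

And where does the step end? It closes with a reaction energy that comes to -41.6 kcal/mol in electronic energy between the minima at the two ends of the path at B3LYP-D3(BJ)/def2-TZVP//B3LYP-D3(BJ)/def2-SVP in the gas phase. This step's reaction energy is better taken from ωB97M-V/def2-TZVP, which on the same geometries gives -51.6 kcal/mol.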